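Two bonds have to be made in `c1ccc([N+:3](=[CH2:9])[O-:7])cc1.C/[CH:5]=[CH:4]/C=O>>C[C@@H:5]1[O:7][N:3](c2ccccc2)[CH2:9][C@H:4]1C=O`: C9-C4 forms and O7-C5 forms. Neither side of the drawing shows a bond broken outright, but C9-N3 drops to a single bond and C4-C5 drops to a single bond.

The step drawn here, read from left to right, is a 1,3-dipolar cycloaddition of a nitrone to an alkene.

Start with the left-hand partner, `[CH2:9]=[N+:3]([O-:7])c1ccccc1`. N3 carries the phenyl ring and O7, and it is double-bonded to the methylene end, C9. N3 bears the formal positive charge and O7 the formal negative charge. The other partner, `C/[CH:5]=[CH:4]/C=O`, has its carbon-carbon double bond between C4 and C5: C4 bears the formyl group, C5 the methyl group.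

Read across to the drawn product, `C[C@@H:5]1[O:7][N:3](c2ccccc2)[CH2:9][C@H:4]1C=O`, and the atoms O7, N3, C9, C4 and C5 make up a five-membered ring. Left of the arrow there are two separate molecules. Right of it there is one, with C9 and O7, the two ends of the unit C9, N3, O7, now tied to the two ends of the old double bond. The methyl group stays on C5, the formyl group on C4 and the phenyl ring on N3. The drawn product carries defined stereocentres at C4 and C5. The calculation follows the endo transition state, s-cis at the carbonyl group on C4.

Now to the path itself. What follows is electronic energy at B3LYP-D3(BJ)/def2-SVP in the gas phase, with each barrier counted from the complex of the two partners, wherever nothing else is named. Where bonds are graded, the bond orders are of Wiberg's kind, in the IAO basis.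

The atoms to watch are C9 and C4 on one side, O7 and C5 on the other. 26% into the stretch of the path in which the bonds change, the electronic energy at B3LYP-D3(BJ)/def2-SVP in the gas phase stands at 5.2 kcal/mol above the complex of the two partners; C9-C4 is 2.54 Å long (bond order 0.13), O7-C5 is 2.19 Å long (0.21).

Where does the transition state lie? The transition state comes at 48% of the stretch of the path in which the bonds change.

How long are C9-C4 and O7-C5 there? 48% into the stretch of the path in which the bonds change, the electronic energy at B3LYP-D3(BJ)/def2-SVP in the gas phase stands at 7.5 kcal/mol above the complex of the two partners; C9-C4 is 2.29 Å long (bond order 0.31), O7-C5 is 1.97 Å long (0.41).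

How high is the barrier? The calculation gives a 7.5 kcal/mol barrier above the complex of the two partners, in electronic energy at B3LYP-D3(BJ)/def2-SVP in the gas phase. Beside it stands a 10.0 kcal/mol barrier above the complex of the two partners, in electronic energy at ωB97M-V/def2-TZVP//B3LYP-D3(BJ)/def2-SVP in the gas phase.

Is this transition state early or late? Early or late is judged here by the bond orders: on average the two forming bonds have come 36% of their way at the transition state (early under 40%, late over 60%), which makes it early; the place on the way, in per cent of the stretch, is a second measure.

The path has a single stage.

Past the transition state, how long are C9-C4 and O7-C5? 96% into the stretch of the path in which the bonds change, the electronic energy at B3LYP-D3(BJ)/def2-SVP in the gas phase stands at 17.2 kcal/mol below the complex of the two partners; C9-C4 is 1.70 Å long (bond order 0.87), O7-C5 is 1.51 Å long (0.87). From the point at 96% of that stretch the energy has 7.0 kcal/mol yet to fall to the minimum at the product end of the path. The step has a reaction energy that comes to -24.2 kcal/mol between the minima at the two ends of the path, in electronic energy at B3LYP-D3(BJ)/def2-SVP in the gas phase.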